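Start with what is on the page. The partner in both reactions is `[CH2:6]=[C:1](Cl)C=O`: C1 carries a chlorine and a formyl group, and C6 at the other end of that double bond is a plain methylene end. With the 2-furyl diene, the whole reaction is drawn as `c1coc(/[CH:5]=[CH:4]/[CH:8]=[CH2:7])c1.O=C[C:1](Cl)=[CH2:6]>>O=C[C@@:1]1(Cl)[C@@H:5](c2ccco2)[CH:4]=[CH:8][CH2:7][CH2:6]1`. The other diene is `[CH2:7]=[CH:8]/[CH:4]=[CH:5]/C`, with a methyl group in place of the 2-furyl group. The one change sits on C5, an atom that gains a bond. C5-C1 forms and C7-C6 forms in the same step, so a six-membered ring closes. C8-C4 rises to a double bond. C4-C5 drops to a single bond, as do C7-C8 and C6-C1.

The forecaster reasoned that the formyl group would pull electron density out of the diene. It reasoned that a methyl group on C5 would be a modest donor and would raise the diene's highest occupied orbital a little. The forecaster reasoned that a 2-furyl group on C5 would be a far stronger donor and would push that orbital up considerably. It reasoned that positive charge at C5 would spread over the furan ring. The forecaster expected both effects to narrow the orbital gap to the partner and to lower the barrier. The forecaster expected the 2-furyl member to have the lower barrier, and it guessed the size of the gap.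

Here the level is ωB97M-V/def2-TZVP//B3LYP-D3(BJ)/def2-SVP in the gas phase, energies are told in electronic energy and a barrier is measured from the separated molecules, save where something else is named. The blind forecast that the 2-furyl member would have the lower barrier holds: the barrier in electronic energy above the separated molecules at ωB97M-V/def2-TZVP//B3LYP-D3(BJ)/def2-SVP in the gas phase for the methyl member, 13.9 kcal/mol, is higher than that for the 2-furyl member, 12.6 kcal/mol. On the size of the gap, the blind forecast of 2.5 kcal/mol for the gap by which the 2-furyl member would lie below the other, both barriers taken in electronic energy above the separated molecules at ωB97M-V/def2-TZVP//B3LYP-D3(BJ)/def2-SVP in the gas phase, came out 1.2 kcal/mol too large, which counts as a hit. In the calculation, the barrier in electronic energy above the separated molecules at ωB97M-V/def2-TZVP//B3LYP-D3(BJ)/def2-SVP in the gas phase of the 2-furyl member lies 1.3 kcal/mol below that of the methyl member.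

Now for the transition states, one bond at a time. By bond order is meant the Wiberg bond order in the IAO basis, by charge the IAO charge, at B3LYP-D3(BJ)/def2-SVP. C5-C1 is the bond to ask about next, the one that closes on the changed carbon. C7-C6 is the other bond that forms. At the transition state of the methyl member, C5-C1 is less advanced than C7-C6, and C7-C6 is further along than C5-C1 at the transition state of the 2-furyl member. The transition state is early in both members. Set side by side, the two members are about the same in the share of its change in bond order that C7-C6 has made, the share of its change in bond order that C5-C1 has made, the charge on C7, the charge on C6 and the charge on C1, all at the transition state. The atom left to compare is the changed carbon. On C5 itself, the charge on C5 at the transition state of the methyl member, -0.08 e, is more positive than that at the transition state of the 2-furyl member, -0.13 e.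

Then comes the end of the step. For the two products, the reaction energy in electronic energy between the separate, relaxed molecules of the two sides at ωB97M-V/def2-TZVP//B3LYP-D3(BJ)/def2-SVP in the gas phase for the methyl member, -46.3 kcal/mol, is lower than that for the 2-furyl member, -43.1 kcal/mol. One comparison of barriers remains, from the method used for the geometries. The barrier in electronic energy above the separated molecules at B3LYP-D3(BJ)/def2-SVP in the gas phase for the 2-furyl member, 3.7 kcal/mol, is lower than that for the methyl member, 5.9 kcal/mol.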